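Trust nothing that cannot be read off the drawing, so begin with the drawing. The step as drawn is `COC(=O)c1ccc([C:1]#[CH:3])cc1.C[BH:9]C>>COC(=O)c1ccc(/[CH:1]=[CH:3]/[B:9](C)C)cc1`. Take the alkyne. C1 and C3 are its two carbons, joined by the triple bond. C1 is bonded directly to a benzene ring, and that ring carries a methyl ester group at the position opposite C1. C3 is the terminal carbon and bears a single hydrogen. Now the other partner. B9 bears two methyl groups and H9, which gives boron three neighbours. On the right-hand side, B9 is bonded to C3 and the former H9 is bonded to C1, while the methyl groups remain on B9 and the ring remains on C1. So C3-B9 forms, C1-H9 forms and B9-H9 breaks: two new bonds, one lost. C3-C1 is drawn triple on the left and double on the right. The step drawn here, read from left to right, is a hydroboration of an alkyne by a free monomeric borane, boron and hydrogen adding to one side over four centres.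

The drawing says which bonds must change, and there it stops. A sceptic wants the terms of any number stated ahead of the number. The level is B3LYP-D3(BJ)/def2-SVP in the gas phase, the energies are given in electronic energy and a barrier is counted from the complex of the two partners, unless something else is named. Bond orders are Wiberg bond orders in the IAO basis.

Where on the path does the transition state lie? The transition state lies at 27% of the stretch of the path in which the bonds change.

Take the three drawn bonds one by one: C3-B9, C1-H9, B9-H9. How long is each, and what is its order? 25% of the way along the stretch of the path in which the bonds change, the electronic energy at B3LYP-D3(BJ)/def2-SVP in the gas phase lies 6.3 kcal/mol above the complex of the two partners; C3-B9 measures 1.84 Å (bond order 0.47), C1-H9 measures 2.03 Å (0.06), B9-H9 measures 1.23 Å (0.83).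

A distance is one thing, a height another. How high is the barrier? The calculation arrives at a barrier that comes to 6.3 kcal/mol above the complex of the two partners, in electronic energy at B3LYP-D3(BJ)/def2-SVP in the gas phase. Beside it stands a barrier that comes to 7.1 kcal/mol above the complex of the two partners, in electronic energy at ωB97M-V/def2-TZVP//B3LYP-D3(BJ)/def2-SVP in the gas phase.

Can this transition state be called early or late, and by what measure? Early or late is judged here by the bond orders: on average the three forming and breaking bonds have come 23% of their way at the transition state (early under 40%, late over 60%), which makes it early; the place on the way, in per cent of the stretch, is a second measure. The path has a single stage.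

Return to H9, which leaves B9 for C1 in the drawing. What is left of B9-H9 beyond the barrier, and how long are C1-H9 and C3-B9 there? 74% of the way along the stretch of the path in which the bonds change, the electronic energy at B3LYP-D3(BJ)/def2-SVP in the gas phase lies 25.8 kcal/mol below the complex of the two partners; C3-B9 measures 1.58 Å (bond order 0.96), C1-H9 measures 1.11 Å (0.87), B9-H9 measures 1.95 Å (0.06).

The point at 74% of that stretch is not the path's end: its energy stands 25.1 kcal/mol above the minimum at the product end of the path. The step has a reaction energy of -50.9 kcal/mol between the minima at the two ends of the path, in electronic energy at B3LYP-D3(BJ)/def2-SVP in the gas phase.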